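`CC[C:8]1=[CH:1][CH2:4][C:9](=O)[O:5][C@@H:7]1C`

Which bonds between C1, C4, O5, C7, C8 and C9 have to be made and broken in `CC[C:8]1=[CH:1][CH2:4][C:9](=O)[O:5][C@@H:7]1C>>CC/[C:8]([CH:1]=[CH2:4])=[CH:7]/C.O=[C:9]=[O:5]`?

The step drawn here, read from left to right, is a retro-hetero-Diels-Alder loss of carbon dioxide from a 3,6-dihydro-2-pyranone to a diene.

What does the reactant hold? It is a six-membered ring of five carbon atoms and one oxygen atom: C8, C1, C4, C9, O5 and C7 in turn. C8 carries an ethyl group and is doubly bonded to C1, which bears one hydrogen. C4 is a methylene carbon that links C1 to C9. C9 is a carbonyl carbon, and it is joined to the ring oxygen O5. C7 bears one hydrogen and a methyl group, links O5 to C8, and is the one stereocentre of the molecule.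

Which bonds are lost? C4-C9 breaks, and C7-O5 breaks. These two breaks open the ring at two places and set C9 free with both its oxygen atoms.

What happens to the bonds that remain? C4-C1 rises to a double bond, C8-C7 rises to a double bond, and O5-C9 rises to a double bond. C1-C8 drops to a single bond. All four of these connections are already present in the reactant, and no new connection between atoms is made.

What comes out? Two molecules do. One is the open-chain diene `[CH2:4]=[CH:1]/[C:8](=[CH:7]\C)CC`: C4 is now a terminal methylene carbon, C1 bears one hydrogen, C8 keeps the ethyl group, and C7 bears one hydrogen and the methyl group, its stereocentre gone. The other is `O=[C:9]=[O:5]`, with C9 doubly bonded to each of its two oxygen atoms.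

Both barriers count from the reactant at its lowest located minimum, at B3LYP-D3(BJ)/def2-SVP in the gas phase, with geometries and harmonic frequencies of that level; in this class one molecule passes through the saddle point.

Zero-point energy is what a molecule's vibrations keep at absolute zero; a barrier takes in its change from starting point to saddle point.

This reaction's barrier: 43.9 kcal/mol in electronic energy, 41.2 kcal/mol with zero-point energy; the correction is -2.7 kcal/mol.

Four in five of 491 counted reactions of the class show a correction from -2.8 kcal/mol to -2.1 kcal/mol, median -2.5 kcal/mol.

A margin of 0.4 kcal/mol around the electronic barrier less 2.5 kcal/mol took in at least four in five of these reactions: keep it for a further reaction.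

43.9 kcal/mol less 2.5 kcal/mol leaves 41.4 kcal/mol; computed: 41.2 kcal/mol; the gap, 0.2 kcal/mol, lies inside the margin.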